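Exam question: trace the step `[CH:3]#[N+:8][NH-:7].CC(=O)N(C)C[C:5]#[CH:1]>>CC(=O)N(C)C[c:5]1[cH:3][n:8][nH:7][cH:1]1` from its reactant end along its path, and state where its transition state lies, how high the barrier is and how far the new bonds have come there.

At the reactant end there are two molecules. One of them, `[CH:3]#[N+:8][NH-:7]`, is a chain of three heavy atoms: C3 carries one hydrogen and is triply bonded to N8, N8 bears a positive formal charge, and N7, singly bonded to N8, bears a negative formal charge and one hydrogen. The other, `CC(=O)N(C)C[C:5]#[CH:1]`, has a triple bond between C5 and C1. C1 carries one hydrogen, while C5 carries a methylene group, and that methylene group leads to a nitrogen holding a methyl group and an acetyl group.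

As drawn, from left to right, this step is a 1,3-dipolar cycloaddition of a nitrile imine to an alkyne.

Two bonds form in this step: C3-C5 joins the carbon end of one molecule to the substituted alkyne carbon, and N7-C1 joins the nitrogen end to the alkyne carbon that carries the hydrogen. The result is `CC(=O)N(C)C[c:5]1[cH:3][n:8][nH:7][cH:1]1`, with a ring of five atoms: C5, C3, N8, N7 and C1. C3-N8 and C5-C1, each drawn triple in the reactants, stand in that ring, and N8-N7 stands there too. The formal charges on N8 and N7 are gone as drawn. The hydrogen on N7 stays on N7, and C3 and C1 keep theirs. The methylene group stays on C5, and the amide group lies outside the ring.

What remains open is a matter of position and height along the path. For the numbers from here on, the level is B3LYP-D3(BJ)/def2-SVP in the gas phase, the energies are given in electronic energy and a barrier is counted from the complex of the two partners, unless something else is named. For the bonds, the charges are IAO charges and the bond orders are of Wiberg's kind, in the IAO basis. The path runs in one stage.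

Where does the transition state lie? The transition state comes at 23% of the stretch of the path in which the bonds change. For C3-C5 and N7-C1, the bonds to watch, the point at 23% of the stretch of the path in which the bonds change has an electronic energy at B3LYP-D3(BJ)/def2-SVP in the gas phase of 12.4 kcal/mol above the complex of the two partners, with 2.34 Å for C3-C5 (bond order 0.23), 2.39 Å for N7-C1 (0.21).

How high is the barrier? The calculation gives a barrier that comes to 12.4 kcal/mol in electronic energy above the complex of the two partners at B3LYP-D3(BJ)/def2-SVP in the gas phase. Beside it stands a barrier that comes to 13.3 kcal/mol in electronic energy above the complex of the two partners at ωB97M-V/def2-TZVP//B3LYP-D3(BJ)/def2-SVP in the gas phase.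

How far have the two forming bonds come at the transition state? Early or late is judged here by the bond orders: on average the two forming bonds have come 17% of their way at the transition state (early under 40%, late over 60%), which makes it early; the place on the way, in per cent of the stretch, is a second measure.

What do C3-C5 and N7-C1 look like near the close of the stretch? The point at 97% of the stretch of the path in which the bonds change has an electronic energy at B3LYP-D3(BJ)/def2-SVP in the gas phase of 86.7 kcal/mol below the complex of the two partners, with 1.46 Å for C3-C5 (bond order 1.23), 1.47 Å for N7-C1 (1.17). At 97% of that stretch the path is not yet at its end: the energy there lies 17.1 kcal/mol above the minimum at the product end of the path. The step comes with a reaction energy that comes to -103.8 kcal/mol in electronic energy between the minima at the two ends of the path at B3LYP-D3(BJ)/def2-SVP in the gas phase.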